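Let us begin with what the forecaster could see: the two molecules, the bonds that change, the level and the medium. Every result of the calculation stayed hidden from it. So we put the same drawing on the board and read it as it did: `O=c1o[cH:6][cH:9][cH:7][cH:2]1.CO/[CH:5]=[CH:8]\C>>CO[C@H:5]1[C@@H:2]2C(=O)O[C@@H:6]([CH:9]=[CH:7]2)[C@H:8]1C`. As drawn, from left to right, this step is a Diels-Alder reaction of a 2-pyrone with an alkene. partner A is `O=c1[cH:2][cH:7][cH:9][cH:6]o1`, which bears C2, C6, C7 and C9, and partner B is `C/[CH:8]=[CH:5]\OC`, which bears C5 and C8.

What can we read off the drawing? The ring of partner A holds five carbons and one oxygen, and its carbonyl carbon stands between C2 and the ring oxygen. C6 sits on the other side of that oxygen. In partner B, C5 carries the methoxy group and C8 carries the methyl group. Two bonds form, C2-C5 and C6-C8. C5-C8, C2-C7 and C6-C9 drop to single bonds, and C7-C9 rises to a double bond.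

From these structures the forecaster reasoned that the methoxy oxygen would push density to C8, the carbon remote from it. It reasoned that conjugation with the carbonyl group would leave C6 electron-poor, and that C2 would carry less of that demand. The forecaster concluded that the strongest contact would join C8 and C6. So C6-C8 should be clearly more advanced at the transition state than C2-C5, and C2-C5 should stay the longer of the two. On the height of the climb, the forecaster thought that partner A would have to give up the delocalization of its ring. It thought that partner B would donate only weakly, and it expected an entropic cost from bringing two molecules together. The forecaster concluded that this would be a slow step. For the look of the transition state, the forecaster reasoned that one bond well formed and the other loose would make it central.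

Now we open the calculation at the transition state and begin with C6-C8. The optimised structure has a C6-C8 distance of 1.94 Å at the transition state. The forecast of 2.05 Å for C6-C8 was 0.11 Å too long, which counts as a hit. At the other new bond the structure shows a C2-C5 distance of 2.62 Å. The forecast of 2.60 Å for C2-C5 was 0.02 Å too short, which counts as a hit. For scale, we write beside them a C6-C8 distance of 1.55 Å at the product end of the path and a C2-C5 distance of 1.57 Å.

How far have the bonds come? We need a scale for that, and here the charges are IAO charges and the bond orders are of Wiberg's kind, in the IAO basis, at B3LYP-D3(BJ)/def2-SVP. On that scale, the bond order of C6-C8 at the transition state, 0.52, is larger than that of C2-C5, 0.23. Put as progress, C6-C8 stands at 54% of its change in bond order at the transition state, and C2-C5 stands at 24% of its change in bond order. The two forming bonds have made 39% of their change in bond order on average. The calculation attaches to this a synchronicity of 0.62 at the transition state. Now the character of the saddle point as a whole: the blind forecast that the transition state would be central does not hold: the transition state is early. Along the path the bonds change in one stage, and along the path C2-C5 lags behind C6-C8.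

What passes between the partners on the way up? Partner B has given up 0.22 e of charge at the transition state, and partner A has taken up 0.22 e of charge at the transition state. Beside that charge we can set the frontier orbitals: the gap from the HOMO of partner B to the LUMO of partner A at B3LYP-D3(BJ)/def2-SVP, 3.9 eV, is smaller than the gap from the HOMO of partner A to the LUMO of partner B at B3LYP-D3(BJ)/def2-SVP, 7.6 eV.

Energies come next, so we fix the convention: unless something else is named, an energy here is a free energy (low modes after Grimme, 1 M) at PBE0-D3(BJ)/def2-TZVP on geometries from B3LYP-D3(BJ)/def2-SVP in the gas phase, and a barrier is counted from the separated molecules. For the step as a whole, the calculation arrives at a reaction energy of -10.1 kcal/mol in free energy (low modes after Grimme, 1 M) between the separate, relaxed molecules of the two sides at PBE0-D3(BJ)/def2-TZVP//B3LYP-D3(BJ)/def2-SVP in the gas phase. Then we pull the saddle point apart into its two partners. The electronic distortion energy of partner B at B3LYP-D3(BJ)/def2-SVP in the gas phase, 12.5 kcal/mol, is smaller than that of partner A, 23.0 kcal/mol. Next on the board goes an electronic interaction energy of -22.1 kcal/mol between the two distorted partners at the transition state at B3LYP-D3(BJ)/def2-SVP in the gas phase. The electronic climb itself stands at a 13.5 kcal/mol barrier in electronic energy above the separated molecules at B3LYP-D3(BJ)/def2-SVP in the gas phase. A look at the continuum models comes here. Going from the gas phase to the SMD (solvation model based on density) continuum model of acetonitrile at B3LYP-D3(BJ)/def2-SVP, in electronic energy, lowers the barrier, counted from the separated molecules, by 1.1 kcal/mol. Likewise, going from the gas phase to the SMD (solvation model based on density) continuum model of toluene at B3LYP-D3(BJ)/def2-SVP, in electronic energy, moves the barrier, counted from the separated molecules, by 0.2 kcal/mol, which counts as about the same.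

Last, the free-energy barrier across the functionals and basis sets: with the saddle point and the minima on both sides kept as optimised at B3LYP-D3(BJ)/def2-SVP, the barrier in free energy (low modes after Grimme, 1 M) above the separated molecules in the gas phase comes to 27.1 kcal/mol at B3LYP-D3(BJ)/def2-SVP, 27.0 kcal/mol at B3LYP-D3(BJ)/6-31G(d), 24.2 kcal/mol at PBE0-D3(BJ)/def2-SVP, 29.3 kcal/mol at ωB97X-D/def2-SVP and 27.4 kcal/mol at PBE0-D3(BJ)/def2-TZVP. The blind forecast of 31.0 kcal/mol for the barrier in free energy (low modes after Grimme, 1 M) above the separated molecules at PBE0-D3(BJ)/def2-TZVP//B3LYP-D3(BJ)/def2-SVP in the gas phase was 3.6 kcal/mol too high.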